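`COC(=O)[c:7]1[n:6][n:1][n:2](-c2ccoc2)[n:4]1`

In the five-membered ring of the reactant, C7 carries a methyl ester group and N2 carries a furan ring, attached through one of the furan carbons. The ring runs C7, N6, N1, N2, N4 and back to C7. The step as drawn is `COC(=O)[c:7]1[n:6][n:1][n:2](-c2ccoc2)[n:4]1>>COC(=O)[C:7]#[N+:4][N-:2]c1ccoc1.[N:6]#[N:1]`. As drawn, from left to right, this step is a loss of dinitrogen from a 2,5-disubstituted tetrazole to a nitrile imine. Two ring bonds break, C7-N6 and N2-N1. N6 and N1 leave as dinitrogen, and C7, N4 and N2 remain as a chain with the ester group at one end and the furan ring at the other. As drawn, N1-N6 and C7-N4 are both triple bonds on the product side.

The forecaster reasoned that the ring would have to give up its stabilisation on the way up, and that the leaving dinitrogen would be only weakly developed at the transition state. The forecaster thought that the ester group and the furan ring should each lower the barrier somewhat. It reasoned that the cost to the ring would still dominate. The forecaster inferred a figure for the barrier from these terms. The forecaster assumed that the two cleavages would be coupled through one transition state, and that the path would run in a single stage. The forecaster mistook C7-N6 for the weaker of the breaking bonds, which in a tetrazole is the N-N bond, and so reasoned that C7-N6 would stretch first and that N2-N1 would lag behind. The forecaster expected a central transition state, with both bonds stretched at that point.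

Throughout, barriers are counted from the minimum at the reactant end of the path; unless something else is named they are given in electronic energy, in the gas phase, at B3LYP-D3(BJ)/def2-SVP. For the bonds, the bond orders are of Wiberg's kind, in the IAO basis and the charges are IAO charges.

Turning to N2-N1 and C7-N6, 49% into the stretch of the path in which the bonds change, the electronic energy at B3LYP-D3(BJ)/def2-SVP in the gas phase stands at 25.7 kcal/mol above the minimum at the reactant end of the path; C7-N6 is 1.38 Å long (bond order 1.13), N2-N1 is 2.27 Å long (0.33). The blind forecast that the path would run in one stage does not hold: the path runs in two stages through a single transition state, with no minimum between them.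

Where does the transition state lie? The transition state comes at 72% of the stretch of the path in which the bonds change. In the calculation, the transition state carries a 44.4 kcal/mol barrier in electronic energy above the minimum at the reactant end of the path at ωB97M-V/def2-TZVP//B3LYP-D3(BJ)/def2-SVP in the gas phase. The path itself has a 35.3 kcal/mol barrier in electronic energy above the minimum at the reactant end of the path at B3LYP-D3(BJ)/def2-SVP in the gas phase. The blind forecast of 37.0 kcal/mol for the barrier in electronic energy above the minimum at the reactant end of the path at B3LYP-D3(BJ)/def2-SVP in the gas phase came out 1.7 kcal/mol too high, which counts as a hit. As for the character of the saddle point, the blind forecast that the transition state would be central does not hold: the two breaking bonds have made 74% of their change in bond order at the transition state, on average: by that measure (under 40% early, over 60% late) it is late; where it lies on the way, in per cent of the stretch, is another measure.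

Do C7-N6 and N2-N1 change together or one after the other? The blind forecast that C7-N6 would change before N2-N1 along the path does not hold: along the path C7-N6 lags behind N2-N1. Bond by bond, N2-N1 reaches half of its change at 24% of the stretch of the path in which the bonds change, and C7-N6 reaches half of its change at 67% of that stretch.

Back at C7-N6 and N2-N1, 97% into the stretch of the path in which the bonds change, the electronic energy at B3LYP-D3(BJ)/def2-SVP in the gas phase stands at 26.2 kcal/mol above the minimum at the reactant end of the path; C7-N6 is 2.32 Å long (bond order 0.09), N2-N1 is 2.54 Å long (0.06). At 97% of that stretch the path is not yet at its end: the energy there lies 11.6 kcal/mol above the minimum at the product end of the path. The computed step carries a reaction energy in electronic energy between the minima at the two ends of the path at B3LYP-D3(BJ)/def2-SVP in the gas phase that comes to 14.6 kcal/mol.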